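`C[C:1](C)([OH:6])[C@@H:9](N)[C:7](=O)O`

Notes to self on this step. Start with the ring of four reacting atoms: C1, O6, C7 and C9. In the reactant, three sides of it are drawn as bonds, C1-O6, C1-C9 and C9-C7, and the fourth side, C7-O6, has to be made. The reaction as drawn is `C[C:1](C)([OH:6])[C@@H:9](N)[C:7](=O)O>>C[C:1](C)=[CH:9]N.O=[C:7](O)[OH:6]`.

Read the left side slowly. C1 carries two methyl groups and the hydroxyl oxygen O6. C9 is its neighbour and carries the amino group and C7, the carbon of the carboxyl group. On the right side O6 sits on C7, and C7 has lost its link to C9. So C7-O6 forms, C1-O6 breaks, C9-C7 breaks, and C1-C9 rises to a double bond. That makes one bond formed and two broken. Two molecules come out: `C[C:1](C)=[CH:9]N`, with the amino group on the alkene carbon C9, and `O=[C:7](O)[OH:6]`, which holds O6 as one of its three oxygens. Open for now: how high the barrier is, where the transition state lies, and in what sequence the bonds change.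

Two conventions for these notes. The bond orders are of Wiberg's kind, in the IAO basis. Unless something else is named, an energy here is an electronic energy at B3LYP-D3(BJ)/def2-SVP in the gas phase, and a barrier is counted from the minimum at the reactant end of the path.

Along the path I read three bonds: C7-O6, C9-C7 and C1-O6. At 4% of the stretch of the path in which the bonds change the electronic energy at B3LYP-D3(BJ)/def2-SVP in the gas phase is 26.8 kcal/mol above the minimum at the reactant end of the path, with C7-O6 at 2.03 Å (bond order 0.14), C9-C7 at 1.55 Å (0.90), C1-O6 at 1.51 Å (0.88).

Where does the transition state lie? The transition state comes at 54% of the stretch of the path in which the bonds change. How far have the bond changes come there? Judged by how far the bond changes have come at the transition state, 56% on average (under 40% early, over 60% late), the transition state is central; the per cent of the stretch says where it lies on the way, which is another measure.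

How high is the saddle point? The calculation gives a 65.7 kcal/mol barrier in electronic energy above the minimum at the reactant end of the path at B3LYP-D3(BJ)/def2-SVP in the gas phase. Beside it I put a 66.6 kcal/mol barrier in electronic energy above the minimum at the reactant end of the path at ωB97M-V/def2-TZVP//B3LYP-D3(BJ)/def2-SVP in the gas phase.

Do the bonds change together or one after the other? Along the path C7-O6 changes before C9-C7, and along the path C1-O6 changes before C9-C7. Along the path the bonds change in one stage. And where does each of the three bonds reach the midpoint of its change? C7-O6 reaches half of its change at 41% of the stretch of the path in which the bonds change; C1-O6 reaches half of its change at 44% of that stretch; C9-C7 reaches half of its change at 64% of that stretch.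

Beyond the saddle point, the bonds to look at are C9-C7 and C1-O6, the two that break. At 76% of the stretch of the path in which the bonds change the electronic energy at B3LYP-D3(BJ)/def2-SVP in the gas phase is 54.9 kcal/mol above the minimum at the reactant end of the path, with C7-O6 at 1.44 Å (bond order 0.86), C9-C7 at 2.02 Å (0.29), C1-O6 at 2.26 Å (0.04). At 76% of that stretch the path is not yet at its end: the energy there lies 48.3 kcal/mol above the minimum at the product end of the path. For the whole step, the calculation finds a reaction energy in electronic energy between the minima at the two ends of the path at B3LYP-D3(BJ)/def2-SVP in the gas phase that comes to 6.6 kcal/mol.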